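How high is the barrier of this ring closure, and what number does each level of theory give for it?

Good question, and the patient way in is the drawing itself: `O=C(c1cccc([C:3]#[N+:2][S-:7])c1)C(F)(F)F.N#C[C:6]#[C:8]C#N>>N#C[c:6]1[c:3](-c2cccc(C(=O)C(F)(F)F)c2)[n:2][s:7][c:8]1C#N`. Look at what sits on or next to each reacting atom. On the left, C3 carries a benzene ring, and that ring bears, in the meta position, a carbonyl group with a trifluoromethyl group on it. C3 is joined to N2, which has a formal positive charge, and N2 is joined to S7, which has a formal negative charge. On the right, C6 and C8 are joined by a triple bond, and each of the two carries one cyano group. Now match the ends. C3 meets C6, S7 meets C8, and so two bonds form, C3-C6 and S7-C8. The product holds a five-membered ring, whose atoms in order are C3, N2, S7, C8 and C6.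

The step drawn here, read from left to right, is a 1,3-dipolar cycloaddition of a nitrile sulfide to an alkyne.

The saddle point and the minima on both sides were optimised at B3LYP-D3(BJ)/def2-SVP, and every other level here is a single point on those geometries. That leaves two questions. How high does the saddle point stand? And what number does each other level give?

Before any energy, one convention: barriers are counted from the separated molecules; unless something else is named they are given in electronic energy, in the gas phase, at B3LYP-D3(BJ)/def2-SVP. For the saddle point the calculation arrives at a barrier of 1.9 kcal/mol in electronic energy above the separated molecules at B3LYP-D3(BJ)/def2-SVP in the gas phase. A second starting point is the complex of the two partners, and from there the step shows a barrier of 9.7 kcal/mol in electronic energy above the complex of the two partners at B3LYP-D3(BJ)/def2-SVP in the gas phase. Counted from the complex of the two partners the barrier in electronic energy at B3LYP-D3(BJ)/def2-SVP in the gas phase is 7.8 kcal/mol higher than counted from the separated molecules. The depth of the complex is no sharp number here: in a double-zeta basis close partners borrow each other's basis functions, and that lowers both the complex and the transition state by a few kcal/mol against the separated molecules.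

Now for the single points. Take to begin with the level that has another basis set, which gives a barrier of 3.2 kcal/mol in electronic energy above the separated molecules at B3LYP-D3(BJ)/def2-TZVP//B3LYP-D3(BJ)/def2-SVP in the gas phase. Next comes a level with a different functional on the basis set of the geometry's own level, and the step there has a barrier of 5.1 kcal/mol in electronic energy above the separated molecules at ωB97X-D/def2-SVP//B3LYP-D3(BJ)/def2-SVP in the gas phase.

What about the other end of the path, the product? The geometry's own level assigns the step a reaction energy in electronic energy between the separate, relaxed molecules of the two sides at B3LYP-D3(BJ)/def2-SVP in the gas phase that comes to -77.4 kcal/mol. With the other basis set the calculation arrives at a reaction energy in electronic energy between the separate, relaxed molecules of the two sides at B3LYP-D3(BJ)/def2-TZVP//B3LYP-D3(BJ)/def2-SVP in the gas phase that comes to -76.5 kcal/mol. The level with the different functional assigns a reaction energy in electronic energy between the separate, relaxed molecules of the two sides at ωB97X-D/def2-SVP//B3LYP-D3(BJ)/def2-SVP in the gas phase that comes to -85.9 kcal/mol.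

What remains is the size of each difference in the barrier, taken in the same order of levels. Set against B3LYP-D3(BJ)/def2-SVP, B3LYP-D3(BJ)/def2-TZVP//B3LYP-D3(BJ)/def2-SVP raises the barrier, counted from the separated molecules, by 1.3 kcal/mol, both in electronic energy in the gas phase. For the level with the different functional, set against B3LYP-D3(BJ)/def2-SVP, ωB97X-D/def2-SVP//B3LYP-D3(BJ)/def2-SVP raises the barrier, counted from the separated molecules, by 3.3 kcal/mol, both in electronic energy in the gas phase. Outside that comparison, ωB97M-V/def2-TZVP, which benchmarks usually find more accurate, gives this step a reaction energy of -89.3 kcal/mol on the same geometries.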